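`C[C:2]([CH:6]=[CH2:7])=[CH2:8].O=C1OC[CH:1]=[CH:9]1`

What does swapping the methyl group on C2 of the diene for a chlorine do to the barrier of this cycloaddition with the lactone?

Start with the drawings. The methyl member pairs the diene `C=CC(=C)C` with the lactone `O=C1C=CCO1`, and the chloro member pairs the diene `C=CC(=C)Cl` with that same lactone. With labels on the reacting atoms, the methyl member is written `C[C:2]([CH:6]=[CH2:7])=[CH2:8].O=C1OC[CH:1]=[CH:9]1>>C[C:2]1=[CH:6][CH2:7][C@H:1]2COC(=O)[C@H:9]2[CH2:8]1`. The lactone has a ring of five atoms. In its double bond, C9 carries the carbonyl carbon and C1 carries the ring methylene. On the diene, C7 and C8 are the two ends, and the varied group sits on C2, an inner carbon. No new bond forms at C2, but it stands next to C8, which does gain one. C7-C1 and C8-C9 are the two bonds that form, and a ring of six atoms closes. C2-C6 rises to a double bond, while C2-C8, C7-C6 and C1-C9 drop to single bonds.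

The forecaster reasoned that the methyl group would enrich the end carbons of the diene facing an electron-poor partner. It thought chlorine would pull two ways, with lone pairs that would donate and an inductive pull that would lower the occupied level overall. The forecaster judged that the chloro diene would be the poorer nucleophile of the two. The forecaster concluded that the methyl member would have the lower barrier, and it guessed the size of the gap.

The level is ωB97M-V/def2-TZVP//B3LYP-D3(BJ)/def2-SVP in the gas phase and the energies are given in electronic energy, unless something else is named; a barrier is counted from the separated molecules. The blind forecast that the methyl member would have the lower barrier holds: the barrier in electronic energy above the separated molecules at ωB97M-V/def2-TZVP//B3LYP-D3(BJ)/def2-SVP in the gas phase for the chloro member, 21.1 kcal/mol, is higher than that for the methyl member, 19.8 kcal/mol. On the size of the gap, the blind forecast of 1.5 kcal/mol for the gap by which the methyl member would lie below the other, both barriers taken in electronic energy above the separated molecules at ωB97M-V/def2-TZVP//B3LYP-D3(BJ)/def2-SVP in the gas phase, came out 0.2 kcal/mol too large, which counts as a hit. From methyl to chloro, the barrier in electronic energy above the separated molecules at ωB97M-V/def2-TZVP//B3LYP-D3(BJ)/def2-SVP in the gas phase of the chloro member lies 1.3 kcal/mol above that of the methyl member.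

Now turn to the transition states. In each one the reacting atoms form a ring of six atoms, in an endo arrangement. C8 is the diene end bonded to C2. The bond to ask about is C8-C9, and then C7-C1 at the other end of the diene. By bond order is meant the Wiberg bond order in the IAO basis, at B3LYP-D3(BJ)/def2-SVP. On how far these bonds have come, the two members are about the same in the mean share of their change in bond order that the two forming bonds have made, the share of its change in bond order that C7-C1 has made, the share of its change in bond order that C8-C9 has made and the synchronicity, all at the transition state. The transition state is early in both members.

The step ends at the products `CC1=CC[C@H]2COC(=O)[C@H]2C1` and `O=C1OC[C@@H]2CC=C(Cl)C[C@H]12`. For these two ring closures, the reaction energy in electronic energy between the separate, relaxed molecules of the two sides at ωB97M-V/def2-TZVP//B3LYP-D3(BJ)/def2-SVP in the gas phase for the methyl member, -44.3 kcal/mol, and that for the chloro member, -44.7 kcal/mol, are about the same.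

One pair of barriers remains, and the barrier in electronic energy above the separated molecules at B3LYP-D3(BJ)/def2-SVP in the gas phase for the chloro member, 14.2 kcal/mol, is higher than that for the methyl member, 12.6 kcal/mol.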